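Discussion of this case begins at the reactant end of the path, with each bond as drawn: `FC(F)(F)[C:6]#[N+:7][S-:3].CN(Cc1ccccc1)[C:4]#[N:8]>>CN(Cc1ccccc1)[c:4]1[s:3][n:7][c:6](C(F)(F)F)[n:8]1`. One partner, `FC(F)(F)[C:6]#[N+:7][S-:3]`, has a trifluoromethyl group on C6; C6 is joined by a triple bond to N7, and N7 carries S3, with a formal positive charge on N7 and a formal negative charge on S3. The other partner, `CN([C:4]#[N:8])Cc1ccccc1`, has a triple bond between C4 and N8, and C4 is attached to a nitrogen atom bearing a methyl group and a benzyl group.

As drawn, from left to right, this step is a 1,3-dipolar cycloaddition of a nitrile sulfide to a cyano group.

Two bonds form as drawn: C6-N8 joins the carbon of one partner to the nitrogen of the other, and S3-C4 joins the sulfur to the cyano carbon. The drawn product `CN(Cc1ccccc1)[c:4]1[n:8][c:6](C(F)(F)F)[n:7][s:3]1` contains a five-membered ring with one sulfur, two nitrogen and two carbon atoms. The trifluoromethyl group and the nitrogen with its methyl and benzyl groups stand outside that ring. C6-N7 and N8-C4, drawn as triple bonds in the partners, become ring bonds there. The drawing leaves open where the transition state lies and how the two new bonds share the path.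

The level is B3LYP-D3(BJ)/def2-SVP in the gas phase, the energies are given in electronic energy and a barrier is counted from the complex of the two partners, unless something else is named. Bond orders are Wiberg bond orders in the IAO basis. Along the path, the atoms to follow are C6 and N8 in one pair and S3 and C4 in the other: at 3% of the stretch of the path in which the bonds change, the electronic energy at B3LYP-D3(BJ)/def2-SVP in the gas phase is 6.8 kcal/mol above the complex of the two partners, with C6-N8 at 2.22 Å (bond order 0.14), S3-C4 at 3.46 Å (0.04).

Where does the transition state lie? 20% of the stretch of the path in which the bonds change lies before the transition state. The calculation assigns this saddle point a barrier of 9.9 kcal/mol in electronic energy above the complex of the two partners at B3LYP-D3(BJ)/def2-SVP in the gas phase. Beside it stands a barrier of 11.2 kcal/mol in electronic energy above the complex of the two partners at ωB97M-V/def2-TZVP//B3LYP-D3(BJ)/def2-SVP in the gas phase. How far have the two forming bonds come there? Early or late is judged here by the bond orders: on average the two forming bonds have come 19% of their way at the transition state (early under 40%, late over 60%), which makes it early; the place on the way, in per cent of the stretch, is a second measure. Which of the two has come further at that saddle point? At the transition state, S3-C4 is less advanced than C6-N8.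

Do C6-N8 and S3-C4 change together, or one after the other? Along the path S3-C4 lags behind C6-N8. In the calculation, C6-N8 is half changed at 29% of the stretch of the path in which the bonds change, and S3-C4 is half changed at 67% of that stretch. The path has a single stage.

The same two bonds, C6-N8 and S3-C4, are the ones to read next: at 98% of the stretch of the path in which the bonds change, the electronic energy at B3LYP-D3(BJ)/def2-SVP in the gas phase is 42.7 kcal/mol below the complex of the two partners, with C6-N8 at 1.37 Å (bond order 1.22), S3-C4 at 1.93 Å (0.98). The path goes on beyond the point at 98% of that stretch: the energy there is still 16.0 kcal/mol above the minimum at the product end of the path. The calculation gives a reaction energy of -58.7 kcal/mol in electronic energy between the minima at the two ends of the path at B3LYP-D3(BJ)/def2-SVP in the gas phase. For steps of this kind the more reliable ωB97M-V/def2-TZVP puts the reaction energy about 8 kcal/mol lower than B3LYP-D3(BJ)/def2-SVP does, which would make it about -67 kcal/mol for this step.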